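`[BH3-:8][NH3+:1].COc1cccc([C:3](C(F)(F)F)=[O:5])c1>>[BH2:8][NH2:1].COc1cccc([C@@H:3](C(F)(F)F)[OH:5])c1`

`[BH3-:8][NH3+:1].CC[C:3](C(F)(F)F)=[O:5]>>[BH2:8][NH2:1].CC[C@@H:3](C(F)(F)F)[OH:5]`

Taken from left to right as drawn, each of the two reactions is a transfer of two hydrogens from an amine borane to a carbonyl group.

Both members have the same amine borane on the left-hand side, with H8 on boron B8, H1 on nitrogen N1, and formal charges on B8 and N1. Its partner in each member is a ketone whose carbonyl carbon C3 is double-bonded to O5 and carries a trifluoromethyl group. The right-hand side of each member holds two molecules: one with B8 and N1 free of formal charges, and a secondary alcohol built on C3. The right-hand side has two bonds that the left-hand side lacks, H8-C3 and H1-O5. Two bonds of the left-hand side are gone, B8-H8 and H1-N1. C3-O5 drops to a single bond, and C3 is drawn as a stereocentre on the right-hand side.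

The one changed group is the remaining substituent on C3. In the 3-methoxyphenyl member it is a benzene ring bonded to C3 through a ring carbon, with its methoxy group meta to that carbon. In the ethyl member it is an ethyl group bonded to C3 through its methylene carbon. On both sides of each reaction this group sits directly on C3, an atom whose bonds change, and the methoxy group lies further off, out on the ring.

The four reaction energies are computed at B3LYP-D3(BJ)/def2-SVP for the gas phase; for both members the reaction energy is taken between the separate, relaxed molecules of the two sides, right-hand side less left-hand side; reactants and products keep the structures optimised at B3LYP-D3(BJ)/def2-SVP, where their harmonic frequencies are computed as well; two reaction energies within 1.0 kcal/mol of each other are too close to call; otherwise the more negative one is named as the lower; the zero-point-corrected energy of a molecule is its electronic energy together with what its harmonic vibrations hold at absolute zero.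

In electronic energy the reaction energy of the 3-methoxyphenyl member is -23.2 kcal/mol and that of the ethyl member -26.4 kcal/mol; the two differ by 3.2 kcal/mol, with the ethyl member the lower.

The 3-methoxyphenyl member's reaction energy in the zero-point-corrected energy amounts to -22.2 kcal/mol, the ethyl member's to -24.7 kcal/mol; the two differ by 2.5 kcal/mol, with the ethyl member the lower.

On paper, the ethyl member's reaction forwards and the 3-methoxyphenyl member's backwards add up to an exchange, whose energy is the ethyl member's reaction energy less the 3-methoxyphenyl member's.

The 3-methoxyphenyl member's reaction energy shifts by +1.0 kcal/mol between electronic energy and the zero-point-corrected energy; the ethyl member's shifts by +1.7 kcal/mol: the difference goes from -3.2 kcal/mol to -2.5 kcal/mol, a change of 0.7 kcal/mol.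

The count for this class covers 275 pairs built from 255 reactions: the median shift of a reaction energy is 1.6 kcal/mol in size, the median change of a difference 0.2 kcal/mol; eight in ten differences change by 0.4 kcal/mol or less; of 200 pairs with a lower member in electronic energy, that member is still the lower in the zero-point-corrected energy in 188, the other one in none, and the call is too close in 12; the pairs counted for the class include this pair.

For one more pair from the class, the difference in electronic energy is kept as the estimate in the zero-point-corrected energy, with 0.4 kcal/mol either way covering eight cases out of ten; the ranking is kept in 188 of 200 ranked pairs; one reaction energy alone shifts by 1.6 kcal/mol in the median, at least double the 0.2 kcal/mol of a difference; agreement between the two settings is counted; the accuracy of the harmonic treatment is a separate matter.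

Carried over unchanged, this pair's difference would be off by 0.7 kcal/mol, outside the 0.4 kcal/mol allowed; in electronic energy as in the zero-point-corrected energy, the lower reaction energy belongs to the ethyl member.

How often such an estimate holds was counted on some computed cases of the class; for further cases it may hold less often.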